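`[CH:8]#[N+:1][NH-:4].CS(=O)(=O)[C:2](C)=[CH2:5]`

Two bonds have to be made, C8-C5 and N4-C2, and none breaks outright in `[CH:8]#[N+:1][NH-:4].CS(=O)(=O)[C:2](C)=[CH2:5]>>CS(=O)(=O)[C@:2]1(C)[NH:4][N:1]=[CH:8][CH2:5]1`. As drawn, from left to right, this step is a 1,3-dipolar cycloaddition of a nitrile imine to an alkene.

On the left, `[CH:8]#[N+:1][NH-:4]` is the nitrile imine, a chain of three atoms: C8 carries one hydrogen and is triple-bonded to N1, N1 bears a formal plus charge, and N4 carries one hydrogen and a formal minus charge. Its partner `[CH2:5]=[C:2](C)S(C)(=O)=O` is the alkene: C5 is a terminal methylene end, double-bonded to C2, and C2 bears a methyl group and a methylsulfonyl group. On the right stands one neutral molecule, `C[C@:2]1(S(C)(=O)=O)[CH2:5][CH:8]=[N:1][NH:4]1`, a five-membered ring running C2, N4, N1, C8, C5. In that ring C8-N1 drops to a double bond and C5-C2 drops to a single bond. The new bond N4-C2 gives C2 four different substituents: the methyl group, the sulfonyl sulfur, N4 and C5. It is a stereocentre, drawn as one configuration. The new bond C8-C5 joins the former alkene end to the former nitrile imine carbon, and C5 is a ring methylene.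

One set of geometries, optimised at B3LYP-D3(BJ)/def2-SVP, serves both levels; electronic energies in the gas phase are used throughout; reaction energies are differences between the separate, relaxed molecules of the two sides. For this step the calculation gives a reaction energy of -69.6 kcal/mol at B3LYP-D3(BJ)/def2-SVP and of -71.4 kcal/mol at ωB97M-V/def2-TZVP; the shift is -1.8 kcal/mol. In this class, with 323 steps counted, the shift has its median at -5.1 kcal/mol; -6.4 kcal/mol to -2.9 kcal/mol holds eight of ten; this step is among those counted and lies over that span. Given a further step of the class, take 5.1 kcal/mol off its reaction energy at B3LYP-D3(BJ)/def2-SVP to estimate the one at ωB97M-V/def2-TZVP, with a margin of 2.2 kcal/mol, as far as that span reaches from the median; the margin tells how well the one level can stand in for the other in this class, not how accurate either is. This step by the rule: -69.6 kcal/mol less 5.1 kcal/mol comes to -74.7 kcal/mol; the calculation at ωB97M-V/def2-TZVP has -71.4 kcal/mol; 3.3 kcal/mol apart, outside the margin.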